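The forecaster saw the drawing, the bonds that change, the level and the medium; it saw no number from the calculation. The reaction in front of it was this: `CC[S:5]/[C:2](=[N:7]\C)[C:3](C)=[C:4]=[O:6]>>CC[S:5][C:4]([C:3](C)=[C:2]=[N:7]C)=[O:6]`.

The step drawn here, read from left to right, is a 1,3-shift that turns an imidoylketene into an oxoketenimine.

Read the drawing from left to right. On the left, S5 carries the ethyl group and sits on C2, and C2 is double-bonded to N7, which carries a methyl group. C2 is also joined to C3, which has a methyl group of its own, and C3 is double-bonded to C4, the ketene carbon that holds O6. On the right, S5 sits on C4, and C3 is double-bonded to C2. So S5-C4 forms, S5-C2 breaks, C2-C3 rises to a double bond and C3-C4 drops to a single bond.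

The forecaster pictured S5 bridging C2 and C4 with C3 holding the bridge closed. It reasoned that a sulfur lone pair would reach the electrophilic ketene carbon C4 in the plane of the ketene. It reasoned that the old bond to C2 would dissolve in that same plane. The forecaster argued that these orbitals would lie orthogonal to the conjugated pi system, so the shift should escape the electronic penalty of a true ring closure. It thought that soft, polarizable sulfur would tolerate a long, partly bonded bridge. It concluded that the barrier would stay below what a carbon or hydrogen group would need for the same shift. The forecaster expected both sulfur-carbon bonds to be stretched beyond a normal single bond at the transition state. It reasoned that the bond to C2 would be the shorter one because that bond was being given up and C4 was not yet pyramidal, though it was mistaken to suppose that C4 becomes pyramidal, since that carbon goes from linear to trigonal planar. It judged that the two ends of the path would balance in energy, so it expected the transition state near the middle.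

For the energies that come next, the level is ωB97M-V/def2-TZVP//B3LYP-D3(BJ)/def2-SVP in the gas phase and the energies are given in free energy (harmonic, 1 M), unless something else is named; a barrier is counted from the minimum at the reactant end of the path. How high is the climb from the imidoylketene? With the saddle point and the minima on both sides kept as optimised at B3LYP-D3(BJ)/def2-SVP, the barrier in free energy (harmonic, 1 M) above the minimum at the reactant end of the path in the gas phase comes to 9.0 kcal/mol at B3LYP-D3(BJ)/def2-SVP, 14.8 kcal/mol at M06-2X/6-31G(d), 12.4 kcal/mol at ωB97X-D/6-311+G(d,p), 12.1 kcal/mol at ωB97X-D/def2-TZVP and 14.0 kcal/mol at ωB97M-V/def2-TZVP. The blind forecast of 24.0 kcal/mol for the barrier in free energy (harmonic, 1 M) above the minimum at the reactant end of the path at ωB97M-V/def2-TZVP//B3LYP-D3(BJ)/def2-SVP in the gas phase came out 10.0 kcal/mol too high. Over the whole step the calculation has a -5.0 kcal/mol reaction energy in free energy (harmonic, 1 M) between the minima at the two ends of the path at ωB97M-V/def2-TZVP//B3LYP-D3(BJ)/def2-SVP in the gas phase. At this level the product end lies lower than the forecaster's guess of balanced ends would put it.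

Now the geometry of the saddle point, which has a single imaginary frequency of 201i cm-1. How is the motion in that mode shared out between the two sulfur bonds? S5-C2 makes up 88% of the stretching of the two forming and breaking bonds in the imaginary mode. S5-C4 makes up 12% of the stretching of the two forming and breaking bonds in the imaginary mode.

The bond that has to go starts with an S5-C2 distance of 1.84 Å at the reactant end of the path. The optimised saddle point has an S5-C2 distance of 2.27 Å at the transition state. The forecast of 2.20 Å for S5-C2 came out 0.07 Å too short, which counts as a hit. The new bond ends up with an S5-C4 distance of 1.81 Å at the product end of the path. At the saddle point the same pair of atoms stands with an S5-C4 distance of 2.00 Å at the transition state. The forecast of 2.28 Å for S5-C4 came out 0.28 Å too long. S5-C2 at the transition state, 2.27 Å, is longer than S5-C4, 2.00 Å. The guess that the bond to C2 would be the shorter one does not hold.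

For the electronic side of the saddle point, charges are IAO charges and bond orders are Wiberg bond orders in the IAO basis, at B3LYP-D3(BJ)/def2-SVP. The two sulfur bonds appear as S5-C4 with a bond order of 0.70 at the transition state and S5-C2 with a bond order of 0.44. Along the carbon chain the saddle point shows C2-C3 with a bond order of 1.30 and C3-C4 with a bond order of 1.29. Toward the nitrogen and oxygen ends it shows C2-N7 with a bond order of 2.04 and C4-O6 with a bond order of 1.80. For the charges, the migrating atom has 0.04 e on S5 at the reactant end of the path and then 0.10 e on S5 at the transition state. The carbon it leaves has 0.07 e on C2 at the reactant end of the path and then 0.20 e on C2 at the transition state. The carbon it reaches has 0.43 e on C4 at the reactant end of the path and then 0.29 e on C4 at the transition state.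

How far have the two sulfur bonds come by the saddle point? S5-C4 stands at 67% of its change in bond order, and S5-C2 stands at 54% of its change in bond order. On average the two forming and breaking bonds stand at 60% of their change in bond order. The blind forecast that the transition state would be central does not hold: the transition state is late.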